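`FC(F)(F)c1cccc(-c2ccc[c:3]([N:2]=[N+:9]=[N-:7])[n:4]2)c1`

What is the barrier of the step below, and how does the quoted number depend on the kind of energy and on the point from which it is counted?

The azide group sits on C3, a carbon of the pyridine ring, and the ring nitrogen N4 is bonded directly to C3. The other carbon bonded to N4 carries a phenyl ring, which has a trifluoromethyl group in the meta position. The azide chain runs from C3 through N2 and N9 to its terminal atom N7. The step as drawn is `FC(F)(F)c1cccc(-c2ccc[c:3]([N:2]=[N+:9]=[N-:7])[n:4]2)c1>>FC(F)(F)c1cccc(-c2ccc[c:3]3[n:2][n:9][n:7][n:4]23)c1`. The terminal atom N7 bonds to N4, and N4-N7 is the one bond that forms. The product carries a five-membered ring fused to the six-membered ring of the reactant. The step drawn here, read from left to right, is an azide-tetrazole ring closure.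

How high is the saddle point between the two ends? And which number is meant, when one saddle point can be quoted in several ways? The level is ωB97M-V/def2-TZVP//B3LYP-D3(BJ)/def2-SVP in the gas phase and the energies are given in electronic energy, unless something else is named; a barrier is counted from the reactant at its lowest located minimum. The ring closure has a barrier of 20.1 kcal/mol in electronic energy above the reactant at its lowest located minimum at ωB97M-V/def2-TZVP//B3LYP-D3(BJ)/def2-SVP in the gas phase.

What happens to that number as terms join the bare electronic energy? With the zero-point term, the calculation has a barrier of 19.6 kcal/mol in electronic energy with zero-point energy above the reactant at its lowest located minimum at ωB97M-V/def2-TZVP//B3LYP-D3(BJ)/def2-SVP in the gas phase. Going from electronic energy to electronic energy with zero-point energy at B3LYP-D3(BJ)/def2-SVP in the gas phase moves the barrier, counted from the reactant at its lowest located minimum, by 0.5 kcal/mol, which counts as about the same. The next kind is enthalpy, with a barrier of 19.0 kcal/mol in enthalpy above the reactant at its lowest located minimum at ωB97M-V/def2-TZVP//B3LYP-D3(BJ)/def2-SVP in the gas phase. Going from electronic energy to enthalpy at B3LYP-D3(BJ)/def2-SVP in the gas phase lowers the barrier, counted from the reactant at its lowest located minimum, by 1.1 kcal/mol. In free energy the step has a barrier of 20.9 kcal/mol in free energy (harmonic, 1 atm) above the reactant at its lowest located minimum at ωB97M-V/def2-TZVP//B3LYP-D3(BJ)/def2-SVP in the gas phase. Going from electronic energy to free energy (harmonic, 1 atm) at B3LYP-D3(BJ)/def2-SVP in the gas phase moves the barrier, counted from the reactant at its lowest located minimum, by 0.8 kcal/mol, which counts as about the same. A change of standard state gives a barrier of 20.9 kcal/mol in free energy (harmonic, 1 M) above the reactant at its lowest located minimum at ωB97M-V/def2-TZVP//B3LYP-D3(BJ)/def2-SVP in the gas phase.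

The treatment of low modes after Grimme places the entropy of each vibration between that of a harmonic oscillator and that of a free rotor, the softer vibrations standing closer to the rotor, while zero-point energy and enthalpy stay harmonic. With this treatment the step has a barrier of 20.5 kcal/mol in free energy (low modes after Grimme, 1 atm) above the reactant at its lowest located minimum at ωB97M-V/def2-TZVP//B3LYP-D3(BJ)/def2-SVP in the gas phase. Going from electronic energy to free energy (low modes after Grimme, 1 atm) at B3LYP-D3(BJ)/def2-SVP in the gas phase moves the barrier, counted from the reactant at its lowest located minimum, by 0.3 kcal/mol, which counts as about the same. The other standard state gives a barrier of 20.5 kcal/mol in free energy (low modes after Grimme, 1 M) above the reactant at its lowest located minimum at ωB97M-V/def2-TZVP//B3LYP-D3(BJ)/def2-SVP in the gas phase.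

From where is the barrier counted? The minimum at the reactant end of the path is a starting point of its own, and from there the calculation has a barrier of 20.2 kcal/mol in electronic energy above the minimum at the reactant end of the path at ωB97M-V/def2-TZVP//B3LYP-D3(BJ)/def2-SVP in the gas phase.

Where does the step lead? The closure has a -2.2 kcal/mol reaction energy in electronic energy between the minima at the two ends of the path at ωB97M-V/def2-TZVP//B3LYP-D3(BJ)/def2-SVP in the gas phase. The step shows a 3.7 kcal/mol reaction energy in electronic energy between the minima at the two ends of the path at B3LYP-D3(BJ)/def2-SVP in the gas phase.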